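Two groups stand beside the reacting atoms in `CC(C)/[CH:9]=[S+:6]/[O-:8].CCS[CH:2]=[CH2:1]>>CCS[C@H:2]1[O:8][S:6][C@H:9](C(C)C)[CH2:1]1`: an isopropyl group on C9, the carbon of the sulfine, and an ethylthio group, bound through its sulfur, on C2 of the alkene. C1, the other alkene carbon, is a methylene end, and C9 and C2 each carry one hydrogen. In the drawing, S6 bears a formal positive charge and O8 a formal negative charge, and these two atoms are bonded to each other. As drawn, from left to right, this step is a 1,3-dipolar cycloaddition of a sulfine (a thiocarbonyl oxide) to an alkene. This sulfine has two forms, and this step starts from the one with the larger group on carbon across from the oxygen; its barrier and reaction energy count from that form alone. Partner A is `CC(C)/[CH:9]=[S+:6]/[O-:8]`, which bears S6, O8 and C9, and partner B is `[CH2:1]=[CH:2]SCC`, which bears C1 and C2.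

Reading the two sides against each other, two bonds form: C9-C1 and O8-C2. The drawing joins the carbon that carries the isopropyl group to the methylene end, and it joins the oxygen to the carbon that carries the ethylthio group. C1-C2 drops to a single bond, and C9-S6 drops to a single bond as well. The ring of the product holds five atoms: C2, O8, S6, C9 and C1. The drawing leaves several matters open. Does the path pass through an intermediate? Do the two new bonds form in step? Which partner gives electrons to the other?

The path runs in one stage. At its saddle point the reacting atoms form a ring of five atoms, and the shape is exo, with the ethylthio group as the reference group. The optimised structure has lengths of 2.06 Å for C9-C1 and 2.49 Å for O8-C2 at the transition state. At the product end, the same two contacts stand at a C9-C1 distance of 1.54 Å at the product end of the path and an O8-C2 distance of 1.40 Å.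

Distances leave the degree of bonding open. Bond orders are Wiberg bond orders in the IAO basis and charges are IAO charges, at B3LYP-D3(BJ)/def2-SVP. How far has each new bond come? The saddle point carries a bond order of 0.47 for C9-C1 at the transition state and a bond order of 0.21 for O8-C2. As a share of the whole change along the path, C9-C1 has made 47% of its change in bond order, and O8-C2 has made 20% of its change in bond order. Along the path O8-C2 lags behind C9-C1. This is an early transition state. For the old bonds of the two partners, the same structure has a bond order of 1.47 for C1-C2 at the transition state, a bond order of 1.26 for C9-S6 and a bond order of 1.13 for S6-O8.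

Now the question of the electrons. Among the frontier orbitals, the gap from the HOMO of partner B to the LUMO of partner A at B3LYP-D3(BJ)/def2-SVP, 3.9 eV, is smaller than the gap from the HOMO of partner A to the LUMO of partner B at B3LYP-D3(BJ)/def2-SVP, 6.7 eV. The charges at the saddle point speak to the same question: partner B has given up 0.17 e of charge at the transition state.

How high does this structure lie? Unless something else is named, barriers are counted from the separated molecules and given in free energy (harmonic, 1 atm), in the gas phase, at B3LYP-D3(BJ)/def2-TZVP//B3LYP-D3(BJ)/def2-SVP. One set of structures, the saddle point and the minima on both sides as optimised at B3LYP-D3(BJ)/def2-SVP, gives a barrier in free energy (harmonic, 1 atm) above the separated molecules in the gas phase of 17.7 kcal/mol at B3LYP-D3(BJ)/def2-SVP, 18.5 kcal/mol at B3LYP-D3(BJ)/6-31G(d), 29.6 kcal/mol at ωB97M-V/def2-TZVP, 31.2 kcal/mol at ωB97X-D/def2-TZVP and 25.8 kcal/mol at B3LYP-D3(BJ)/def2-TZVP. The surrounding medium is a separate question, and here the comparison is made in electronic energy alone. At B3LYP-D3(BJ)/def2-SVP, in electronic energy, the SMD (solvation model based on density) continuum model of acetonitrile in place of the gas phase raises the barrier, counted from the separated molecules, by 2.3 kcal/mol. At B3LYP-D3(BJ)/def2-SVP, in electronic energy, the SMD (solvation model based on density) continuum model of toluene in place of the gas phase raises the barrier, counted from the separated molecules, by 1.6 kcal/mol.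

Last, where does the step end? The calculation places the two sides apart by a reaction energy of -9.7 kcal/mol in free energy (harmonic, 1 atm) between the separate, relaxed molecules of the two sides at B3LYP-D3(BJ)/def2-TZVP//B3LYP-D3(BJ)/def2-SVP in the gas phase.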